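Question: for the rearrangement `C[NH:1][C:5]1(NN)[NH:3][CH:8]1N>>[H]/[N:3]=[C:5](/NN)[CH:8](N)[NH:1]C`, how high is the barrier, how long are the breaking bonds at the transition state, and where on the path does that transition state lie?

The forecaster pictured the step as the opening of a three-membered ring combined with the shift of an amino group from one ring carbon to the other. The drawn structures show what that means. In `C[NH:1][C:5]1(NN)[NH:3][CH:8]1N` the ring is made of C5, N3 and C8. C5 carries the methylamino group through N1 and also a hydrazino group, while C8 carries an amino group and a hydrogen. On the way to `[H]/[N:3]=[C:5](/NN)[CH:8](N)[NH:1]C` the ring bond C8-N3 breaks, N1-C5 breaks, and C8-N1 forms. The carbon-carbon bond between C5 and C8 stays. C5-N3 rises to a double bond. The reacting atoms N1, C5, N3 and C8 make up a ring of four atoms at the transition state.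

The forecaster reasoned that the opening of the small ring and the new double bond next to the hydrazino nitrogen would push the reaction forward. It reasoned that positive charge would build up on C8 as N3 departs, and that the lone pair of the amino group there could stabilise it. The forecaster mistakenly thought a nitrogen a poor migrating group when it has to bridge two carbons, whereas an amino nitrogen generally bridges readily through its lone pair. It also thought that separating charge without a solvent would be costly, so the barrier was expected to be high. On the geometry, the forecaster argued that charge would have to gather on C8 ahead of the migration of N1, so the ring bond was expected to be stretched a good way toward rupture. The bond from N1 to C5 was expected to be stretched as well but still partly bonded, with N1 roughly bridging the two carbons. With breaking advanced and the new bond only partly made, the forecaster judged that the transition state would lie about midway.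

Now the calculation, beginning with the geometry. The ring bond starts with C8-N3 at 1.47 Å at the reactant end of the path, and the migrating group is attached with N1-C5 at 1.44 Å. The saddle point found by the calculation has 2.11 Å for C8-N1 and 2.46 Å for C8-N3 and 1.57 Å for N1-C5 at the transition state. For the electronic side a convention is needed: by bond order is meant the Wiberg bond order in the IAO basis, by charge the IAO charge, at B3LYP-D3(BJ)/def2-SVP. On that scale the calculation gives a C8-N3 bond order of 0.11 at the transition state and an N1-C5 bond order of 0.73. In terms of progress, C8-N3 has made 92% of its change in bond order, and N1-C5 has made 28% of its change in bond order. For the new bond, C8-N1 has made 30% of its change in bond order. As an average, the three forming and breaking bonds have made 50% of their change in bond order on average. The calculation also gives a synchronicity of 0.59 at the transition state, and the path runs in one stage. As for the sequence, along the path C8-N3 changes before C8-N1, and along the path C8-N3 changes before N1-C5. The charges speak to the question of polarity at the ring atoms: the calculation gives -0.47 e on N3 at the reactant end of the path and 0.07 e on C8. At the saddle point it gives -0.75 e on N3 at the transition state and 0.10 e on C8.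

The energies need a convention too: unless something else is named, an energy here is an electronic energy at M06-2X/def2-TZVP on geometries from B3LYP-D3(BJ)/def2-SVP in the gas phase, and a barrier is counted from the minimum at the reactant end of the path. The calculation gives a 47.1 kcal/mol barrier in electronic energy above the minimum at the reactant end of the path at M06-2X/def2-TZVP//B3LYP-D3(BJ)/def2-SVP in the gas phase. Across the methods, on this one geometry the barrier in electronic energy above the minimum at the reactant end of the path in the gas phase comes to 41.4 kcal/mol at B3LYP-D3(BJ)/def2-SVP, 44.6 kcal/mol at ωB97M-V/def2-TZVP and 47.1 kcal/mol at M06-2X/def2-TZVP. For the whole step the calculation gives a reaction energy of -19.3 kcal/mol in electronic energy between the minima at the two ends of the path at M06-2X/def2-TZVP//B3LYP-D3(BJ)/def2-SVP in the gas phase.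

The verdicts come item by item. On the barrier: the blind forecast of 38.0 kcal/mol for the barrier in electronic energy above the minimum at the reactant end of the path at M06-2X/def2-TZVP//B3LYP-D3(BJ)/def2-SVP in the gas phase came out 9.1 kcal/mol too low. On the ring bond: the blind forecast of 2.20 Å for C8-N3 at the transition state came out 0.26 Å too short. On the bond of the migrating group: the forecast of 1.95 Å for N1-C5 came out 0.38 Å too long. On the place of the transition state: the blind forecast that the transition state would be central holds: this is a central transition state.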